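`CC(C)[C:7]#[N+:4][O-:1].C[C:9]#[C:5]C(F)(F)F>>CC(C)[c:7]1[n:4][o:1][c:9](C)[c:5]1C(F)(F)F` and `CC(C)[C:7]#[N+:4][O-:1].C[C:9]#[C:5]Br>>CC(C)[c:7]1[n:4][o:1][c:9](C)[c:5]1Br`.

The two reactions shown share their class: either one, taken from left to right as drawn, is a 1,3-dipolar cycloaddition of a nitrile oxide to an alkyne.

The single change between the two structures is the group on C5: a trifluoromethyl group in the trifluoromethyl member, a bromine atom in the bromo member. The left-hand side of each reaction holds two molecules, a nitrile oxide and an alkyne. The nitrile oxide carries an isopropyl group on C7, and its chain runs from C7 through N4 to O1, with a formal positive charge on N4 and a formal negative charge on O1. The alkyne has a triple bond between C9 and C5 and a methyl group on C9. The right-hand side holds one molecule, an isoxazole, whose five-membered ring runs through O1, N4, C7, C5 and C9. This ring has two bonds that the left-hand side lacks: C7-C5 and O1-C9 are new bonds. Gone are the triple bonds C7-N4 and C5-C9, and gone are both formal charges. The changed group stands directly on C5, an atom whose bonds change: on an alkyne carbon on the left-hand side, on a ring carbon on the right-hand side.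

A reaction energy is, for both members, the difference between the separate, relaxed molecules of the two sides, left-hand side subtracted from right-hand side; structures are not part of the comparison: reactants and products are those optimised at B3LYP-D3(BJ)/def2-SVP for both levels; two reaction energies within 1.0 kcal/mol of each other are too close to call; otherwise the more negative one is named as the lower; the reaction energies compared are electronic ones, for the gas phase.

At B3LYP-D3(BJ)/def2-SVP, -85.9 kcal/mol is computed as the reaction energy of the trifluoromethyl member, -85.4 kcal/mol as that of the bromo member; the two differ by 0.5 kcal/mol: too close to call.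

Taken at B3LYP-D3(BJ)/def2-TZVP, the reaction energy is -77.9 kcal/mol in the trifluoromethyl member's case and -79.7 kcal/mol in the bromo member's: the bromo member is lower in reaction energy by 1.8 kcal/mol.

The difference, the bromo member's reaction energy less the trifluoromethyl member's, is itself a reaction energy: that of a formal exchange, the bromo member's reaction run forwards and the trifluoromethyl member's run backwards.

Putting B3LYP-D3(BJ)/def2-TZVP in place of B3LYP-D3(BJ)/def2-SVP shifts the trifluoromethyl member's reaction energy by +8.0 kcal/mol and the bromo member's by +5.7 kcal/mol; the difference reads +0.5 kcal/mol at B3LYP-D3(BJ)/def2-SVP and -1.8 kcal/mol at B3LYP-D3(BJ)/def2-TZVP and so changes by 2.3 kcal/mol.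

For this class the count runs over 245 pairs, which draw on 172 reactions: the median shift of a reaction energy is 6.1 kcal/mol in size, the median change of a difference 0.4 kcal/mol; eight in ten differences change by 0.9 kcal/mol or less; of 156 pairs with a lower member at B3LYP-D3(BJ)/def2-SVP, that member is still the lower at B3LYP-D3(BJ)/def2-TZVP in 144, the other one in none, and the call is too close in 12; the pairs counted for the class include this pair.

If a pair is a new one of this class, the difference at B3LYP-D3(BJ)/def2-SVP is kept as the estimate at B3LYP-D3(BJ)/def2-TZVP, with 0.9 kcal/mol either way covering eight cases out of ten; the ranking is kept in 144 of 156 ranked pairs; single reaction energies are shifted at least twice as much, 6.1 kcal/mol against 0.4 kcal/mol in the median; what is measured is the change of level, not the error of either level.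

Carried over unchanged, this pair's difference would be off by 2.3 kcal/mol, outside the 0.9 kcal/mol allowed; at B3LYP-D3(BJ)/def2-SVP no lower member can be named, while at B3LYP-D3(BJ)/def2-TZVP the bromo member lies lower.

How often such an estimate holds was counted on some computed cases of the class; for further cases it may hold less often.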